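In the alkyne `CC(C)(C(F)(F)F)[C:9]#[CH:5]`, C5 is the terminal carbon with one hydrogen, and its neighbour C9 carries a quaternary carbon bearing two methyl groups and a trifluoromethyl group. In `O=[C:6]=[CH2:8]`, C6 carries the oxygen and C8 is a methylene end. The whole step as drawn is `O=[C:6]=[CH2:8].CC(C)(C(F)(F)F)[C:9]#[CH:5]>>CC(C)(C(F)(F)F)[C:9]1=[CH:5][C:6](=O)[CH2:8]1`. As drawn, from left to right, this step is a [2+2] cycloaddition of a ketene with an alkyne to a cyclobutenone. The new bonds are C8-C9 and C6-C5, and they close the ring of `CC(C)(C1=CC(=O)C1)C(F)(F)F`.

What can the structures alone say about the climb? From these structures one would expect the linear alkyne to be a poor partner because it would have to bend. The forecaster reasoned that the saturated group on C9 would slightly reduce the alkyne's nucleophilicity by induction. It also thought that the quaternary centre would get in the way of the developing C8-C9 contact. The forecaster concluded that these features would push the barrier up.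

And what can they say about the far end of the path? The forecaster reasoned that the new sigma bonds would be much stronger than the pi bonds lost. It thought that ketene would gain by becoming a normal ketone carbonyl. It expected the four-membered ring to take back part of that gain. The forecaster concluded that the step would be exothermic.

How high is the barrier? The level is ωB97M-V/def2-TZVP//B3LYP-D3(BJ)/def2-SVP in the gas phase and the energies are given in electronic energy, unless something else is named; a barrier is counted from the separated molecules. For this saddle point the calculation gives a barrier in electronic energy above the separated molecules at ωB97M-V/def2-TZVP//B3LYP-D3(BJ)/def2-SVP in the gas phase that comes to 30.4 kcal/mol. The blind forecast of 30.0 kcal/mol for the barrier in electronic energy above the separated molecules at ωB97M-V/def2-TZVP//B3LYP-D3(BJ)/def2-SVP in the gas phase lies 0.4 kcal/mol under the calculated value and counts as a hit.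

Does that figure stay put when the kind of energy changes? With zero-point energy the step shows a barrier in electronic energy with zero-point energy above the separated molecules at ωB97M-V/def2-TZVP//B3LYP-D3(BJ)/def2-SVP in the gas phase that comes to 32.2 kcal/mol. In enthalpy it has a barrier in enthalpy above the separated molecules at ωB97M-V/def2-TZVP//B3LYP-D3(BJ)/def2-SVP in the gas phase that comes to 31.3 kcal/mol.

The free energy of activation is the gap in free energy between the saddle point and its starting state. Here the step shows a barrier in free energy (harmonic, 1 atm) above the separated molecules at ωB97M-V/def2-TZVP//B3LYP-D3(BJ)/def2-SVP in the gas phase that comes to 43.4 kcal/mol. The treatment of the low modes enters with a barrier in free energy (low modes after Grimme, 1 atm) above the separated molecules at ωB97M-V/def2-TZVP//B3LYP-D3(BJ)/def2-SVP in the gas phase that comes to 44.2 kcal/mol. The standard state enters with a barrier in free energy (harmonic, 1 M) above the separated molecules at ωB97M-V/def2-TZVP//B3LYP-D3(BJ)/def2-SVP in the gas phase that comes to 41.5 kcal/mol and a barrier in free energy (low modes after Grimme, 1 M) above the separated molecules at ωB97M-V/def2-TZVP//B3LYP-D3(BJ)/def2-SVP in the gas phase that comes to 42.3 kcal/mol.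

From where is the climb counted? The two partners also form a complex at the reactant end of the path, and from that minimum the saddle point stands at a barrier in electronic energy above the complex of the two partners at ωB97M-V/def2-TZVP//B3LYP-D3(BJ)/def2-SVP in the gas phase that comes to 33.7 kcal/mol. The same complex also gives a barrier in free energy (low modes after Grimme, 1 atm) above the complex of the two partners at ωB97M-V/def2-TZVP//B3LYP-D3(BJ)/def2-SVP in the gas phase that comes to 36.5 kcal/mol.

Where does the step lead? The path closes with a reaction energy of -36.8 kcal/mol in electronic energy between the minima at the two ends of the path at ωB97M-V/def2-TZVP//B3LYP-D3(BJ)/def2-SVP in the gas phase. It also shows a reaction energy of -38.4 kcal/mol in electronic energy between the minima at the two ends of the path at B3LYP-D3(BJ)/def2-SVP in the gas phase. The two sides give a reaction energy of -40.1 kcal/mol in electronic energy between the separate, relaxed molecules of the two sides at ωB97M-V/def2-TZVP//B3LYP-D3(BJ)/def2-SVP in the gas phase. The blind forecast of -35.0 kcal/mol for the reaction energy in electronic energy between the separate, relaxed molecules of the two sides at ωB97M-V/def2-TZVP//B3LYP-D3(BJ)/def2-SVP in the gas phase lies 5.1 kcal/mol over the calculated value.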